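The ring skeleton, every bond and every substituent stay the same on both sides of this step, and the start and end are drawn alike: `CC(C)Oc1c(Oc2c(F)cccc2F)[c:7]([CH3:3])[n:5](-[c:8]2[c:2]([CH3:4])cc(Br)c[n:6]2)[n:1]1`. You asked what it takes for these rings to swap sides, and the answer begins with that drawing.

The step is a rotation about the bond between two aromatic rings, through the flat form.

The five-membered ring holds N1 and N5 as bonded neighbours, and its remaining carbons carry an isopropoxy group and a phenoxy group with fluorine on both carbons beside the oxygen. The six-membered ring holds N6 and a bromine, and its C8 joins N5 by the single bond about which everything turns.

The neural network potential OrbMol v2 supplied energies and geometries.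

What flanks that bond? Around N5-C8, C7 bears a methyl group, N1 is bare, C2 bears a methyl group and N6 is bare. Which neighbours must slip by each other? Going through the plane brings C7 past N6 and N1 past C2. How far apart do the ring planes sit along the way, what happens at the hinge, and what does the passage cost?

Take the shape first. At the saddle point the angle between the two ring planes comes to 1°; it is about 40° in the first minimum and about 40° in the second minimum. The dihedral angle C7-N5-C8-C2 is -179° in the transition structure. Now look at both edges of the junction in that same frame. Where C7 passes N6, H3···N6 closes to 2.64 Å at the saddle. Where N1 passes C2, the nearest approach is N1···H4 at 2.53 Å. Then keep your eye on the hinge itself. N5-C8 is 1.41 Å at all three points. The angle N5-C8-C2 runs from 121° through 123° in the transition structure to 121°.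

The potential approximates ωB97M-V in def2-TZVPD.

Now for the energies, read from that same calculation.

The scale is gas-phase electronic energy, from the starting form.

The path passes over a saddle point 2.0 kcal/mol above the start.

The path began from a single starting conformer.

End minus start comes to 0.0 kcal/mol, and the two count as level. Your answer covers one route through the plane, the one traced here.

The passage with C7 facing C2 was not computed.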